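The 4-methoxyphenyl member is drawn as `COc1ccc([C:9](/[CH:5]=[CH:7]\[CH3:6])=[O:3])cc1>>COc1ccc(/[C:9](=[CH:5]/[CH:7]=[CH2:6])[OH:3])cc1`, and the cyclopropyl member as `C1CC1[C:9](/[CH:5]=[CH:7]\[CH3:6])=[O:3]>>C1CC1/[C:9](=[CH:5]/[CH:7]=[CH2:6])[OH:3]`.

The pair shown is made of two reactions of a single class: each time, from left to right as drawn, a [1,5] sigmatropic shift of hydrogen from a methyl group, cis to the carbonyl group, to the oxygen of an enone or enal, giving a dienol.

A single group separates the two members: the substituent on C9. In the 4-methoxyphenyl member it is a benzene ring bearing a methoxy group para to C9; in the cyclopropyl member it is a three-membered carbon ring joined to C9 through one ring carbon. The left-hand side of each reaction is an enone, with the carbonyl oxygen O3 on C9 and the chain C9, C5, C7, C6 ending in a methyl carbon, C6, of which H6 is one hydrogen. The right-hand side is a dienol on that chain, with a methylene end at C6 and a hydroxyl group on C9. In both members the H6-O3 bond is new on the right-hand side and the H6-C6 bond is gone. C6-C7 rises to a double bond, as does C5-C9, while C7-C5 drops to a single bond, as does C9-O3. On each side the changed group sits directly on C9, an atom of both C5-C9 and C9-O3. C5 and O3 are its neighbours through C9; C7, C6 and H6 lie further off.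

Neither the kind of energy nor the medium changes: each number is an electronic reaction energy in the gas phase; which member has the lower, that is the more negative, reaction energy is said only for differences above 1.0 kcal/mol; structures are not part of the comparison: reactants and products are those optimised at B3LYP-D3(BJ)/def2-SVP for both levels; for both members the reaction energy is taken between the reactant and the product, each at its lowest located minimum, right-hand side less left-hand side.

At B3LYP-D3(BJ)/def2-SVP, 10.7 kcal/mol is computed as the reaction energy of the 4-methoxyphenyl member, 12.2 kcal/mol as that of the cyclopropyl member, so that the 4-methoxyphenyl member lies 1.5 kcal/mol lower.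

The reaction energies at ωB97M-V/def2-TZVP are 10.5 kcal/mol (the 4-methoxyphenyl member) and 11.7 kcal/mol (the cyclopropyl member); the 4-methoxyphenyl member's reaction energy is the lower of the two, by 1.2 kcal/mol.

The cyclopropyl member's reaction energy less the 4-methoxyphenyl member's equals the energy of an exchange on paper, in which the cyclopropyl member's reaction runs forwards and the 4-methoxyphenyl member's backwards.

The 4-methoxyphenyl member's reaction energy shifts by -0.2 kcal/mol between B3LYP-D3(BJ)/def2-SVP and ωB97M-V/def2-TZVP; the cyclopropyl member's shifts by -0.5 kcal/mol; the difference reads +1.5 kcal/mol at B3LYP-D3(BJ)/def2-SVP and +1.2 kcal/mol at ωB97M-V/def2-TZVP and so changes by 0.3 kcal/mol.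

In this class, where 148 pairs of 120 reactions are counted, the median shift of a reaction energy is 0.8 kcal/mol in size, the median change of a difference 0.6 kcal/mol; eight in ten differences change by 1.2 kcal/mol or less; ranking is possible at B3LYP-D3(BJ)/def2-SVP for 89 pairs: at ωB97M-V/def2-TZVP the ranking comes out the same in 65, opposite in 1, too close to call in 23; this pair is one of the pairs counted for the class.

Looking ahead to the next pair of this class, take the difference as it stands at B3LYP-D3(BJ)/def2-SVP and use that value at ωB97M-V/def2-TZVP: eight pairs out of ten stay within 1.2 kcal/mol; the lower member stays the lower in 65 of 89 pairs that can be ranked; for a single reaction energy the median shift is 0.8 kcal/mol: above a difference's 0.6 kcal/mol, yet under twice that; agreement between the two settings is counted; the accuracy of either level is a separate matter.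

Held against that rule, this pair's difference changes by 0.3 kcal/mol, within the rule's 1.2 kcal/mol; the 4-methoxyphenyl member stays the lower member, at B3LYP-D3(BJ)/def2-SVP and at ωB97M-V/def2-TZVP.

How often such an estimate holds was counted on some computed cases of the class; for further cases it may hold less often.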